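`CC[N+:3](=[CH2:9])[O-:7].C[C:2](C)=[N:4]C(F)(F)F`

Two bonds have to form, C9-C2 and O7-N4, in the step drawn as `CC[N+:3](=[CH2:9])[O-:7].C[C:2](C)=[N:4]C(F)(F)F>>CC[N:3]1[CH2:9][C:2](C)(C)[N:4](C(F)(F)F)[O:7]1`. As drawn, from left to right, this step is a 1,3-dipolar cycloaddition of a nitrone to an imine. This way round is one of two ways in which these two partners could add; calculation alone does not settle which way such partners take in an experiment.

What are the two molecules on the left? The nitrone `[CH2:9]=[N+:3]([O-:7])CC` has N3 at its centre, with a formal positive charge, an ethyl group, a double bond to the methylene carbon C9 and a single bond to O7, which bears a formal negative charge. The imine `C[C:2](C)=[N:4]C(F)(F)F` has a double bond between C2 and N4; C2 carries two methyl groups, and N4 carries a trifluoromethyl group.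

What becomes of the double bonds? C9-N3 drops to a single bond, and C2-N4 drops to a single bond. No atom leaves either partner.

What stands on the right? The one product, `CC[N:3]1[CH2:9][C:2](C)(C)[N:4](C(F)(F)F)[O:7]1`, is a ring of five atoms, in the sequence N3, C9, C2, N4, O7, with O7 bonded to both N3 and N4. The three heteroatoms N4, O7 and N3 stand in a row, and C9 and C2 are the two ring carbons. No formal charge remains on N3 or O7.

One set of geometries, optimised at B3LYP-D3(BJ)/def2-SVP, serves both levels; all energies are electronic energies in the gas phase; a reaction energy is the difference between the separate, relaxed molecules of the two sides. For this step the calculation gives a reaction energy of 15.5 kcal/mol at B3LYP/def2-SVP and of 7.5 kcal/mol at B3LYP-D3(BJ)/def2-SVP, a shift of -8.0 kcal/mol. Over 73 counted steps of this class, the median shift is -7.5 kcal/mol, with eight of ten between -8.5 kcal/mol and -6.2 kcal/mol; not among those counted, this step lies inside that span. On a further step of the class, the estimate of the reaction energy at B3LYP-D3(BJ)/def2-SVP is the value at B3LYP/def2-SVP less 7.5 kcal/mol, give or take 1.3 kcal/mol, that span's farthest reach from its median; the margin tells how well the one level can stand in for the other in this class, not how accurate either is. On this step: 15.5 kcal/mol less 7.5 kcal/mol gives 8.0 kcal/mol; at B3LYP-D3(BJ)/def2-SVP the calculation gives 7.5 kcal/mol; the difference, 0.5 kcal/mol, is inside the margin.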